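Start with what sits on the reacting atoms. The furan `Cl[c:8]1[cH:4][cH:2][cH:1]o1` carries a chlorine on C8, next to the ring oxygen, while C1, on the other side of that oxygen, has only a hydrogen. C4 and C2 are the two unsubstituted ring carbons between them. The alkene `[CH2:5]=[C:3](F)C(=O)OC` has a fluorine and a methyl ester group on C3, and C5 is a plain methylene end. With labels the whole step is `Cl[c:8]1o[cH:1][cH:2][cH:4]1.COC(=O)[C:3](F)=[CH2:5]>>COC(=O)[C@@:3]1(F)[C@:8]2(Cl)O[C@@H:1]([CH:2]=[CH:4]2)[CH2:5]1`.

Two bonds form: C8-C3 is a new bond joining the chlorine-bearing carbon to the fluorine-bearing carbon, and C1-C5 is a new bond joining the two ends that carry only hydrogen. In the drawn structures C8-C4 drops to a single bond, C2-C1 drops to a single bond and C3-C5 drops to a single bond, while C4-C2 rises to a double bond. The product `COC(=O)[C@]1(F)C[C@@H]2C=C[C@@]1(Cl)O2` is an oxygen-bridged bicycle that keeps one alkene. At the saddle point the reacting atoms form a ring of six atoms, and the approach is endo.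

The saddle point and the minima on both sides were optimised at B3LYP-D3(BJ)/def2-SVP; every other level is a single point on those geometries. How high is the climb, and how does the number depend on the level that is named with it? A word on conventions: energies are given in electronic energy at B3LYP-D3(BJ)/def2-SVP in the gas phase, unless something else is named, and a barrier is counted from the separated molecules.

At the geometry's own level the calculation finds a 15.4 kcal/mol barrier in electronic energy above the separated molecules at B3LYP-D3(BJ)/def2-SVP in the gas phase. The step ends with a -10.2 kcal/mol reaction energy in electronic energy between the separate, relaxed molecules of the two sides at B3LYP-D3(BJ)/def2-SVP in the gas phase.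

Next the related level in the other basis set, which yields a 23.7 kcal/mol barrier in electronic energy above the separated molecules at B3LYP/6-31G(d)//B3LYP-D3(BJ)/def2-SVP in the gas phase. As for the shift, in electronic energy in the gas phase, the change from B3LYP-D3(BJ)/def2-SVP to B3LYP/6-31G(d)//B3LYP-D3(BJ)/def2-SVP raises the barrier, counted from the separated molecules, by 8.3 kcal/mol. The energy of reaction comes out as a -3.9 kcal/mol reaction energy in electronic energy between the separate, relaxed molecules of the two sides at B3LYP/6-31G(d)//B3LYP-D3(BJ)/def2-SVP in the gas phase.

The remaining level returns a 22.5 kcal/mol barrier in electronic energy above the separated molecules at ωB97X-D/def2-TZVP//B3LYP-D3(BJ)/def2-SVP in the gas phase. Its product side stands at a -10.6 kcal/mol reaction energy in electronic energy between the separate, relaxed molecules of the two sides at ωB97X-D/def2-TZVP//B3LYP-D3(BJ)/def2-SVP in the gas phase. Set against the geometry's own level, in electronic energy in the gas phase, the change from B3LYP-D3(BJ)/def2-SVP to ωB97X-D/def2-TZVP//B3LYP-D3(BJ)/def2-SVP raises the barrier, counted from the separated molecules, by 7.1 kcal/mol.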